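What can be read off the drawings before any energy is asked for? In the azide `N#CC[N:1]=[N+:6]=[N-:3]`, N1 carries a cyanomethyl group and N3 is the free end. In the alkene `CC(C)O[CH:2]=[CH2:8]`, C2 bears the isopropoxy group and C8 is a plain methylene end. The product `CC(C)O[C@H:2]1[N:1](CC#N)[N:6]=[N:3][CH2:8]1` holds a ring of five atoms. N1-C2 forms and N3-C8 forms, and C2-C8 and N1-N6 each drop to a single bond.

How high would the climb be, judged from the structures alone? The forecaster reasoned that the isopropoxy group pushes electron density onto C8, which it thought would pair with the terminal nitrogen of the azide. It reasoned that the cyanomethyl group lowers the empty orbital of the azide, so the barrier should sit somewhat below that of a plain alkyl azide. The forecaster thought that the azide must bend and the alkene must pyramidalise, which should keep the step a slow thermal one. For the reaction energy the forecaster reasoned that two pi bonds are traded for two sigma bonds, so energy should be released. It expected a release smaller than with an alkyne.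

Which convention has to be fixed before a number means anything? Here it is: unless something else is named, an energy here is an electronic energy at ωB97M-V/def2-TZVP on geometries from B3LYP-D3(BJ)/def2-SVP in the gas phase, and a barrier is counted from the separated molecules. For the saddle point the calculation finds a barrier of 16.9 kcal/mol in electronic energy above the separated molecules at ωB97M-V/def2-TZVP//B3LYP-D3(BJ)/def2-SVP in the gas phase. On the height of the climb, the blind forecast of 19.0 kcal/mol for the barrier in electronic energy above the separated molecules at ωB97M-V/def2-TZVP//B3LYP-D3(BJ)/def2-SVP in the gas phase came out 2.1 kcal/mol too high. The blind forecast of -28.0 kcal/mol for the reaction energy in electronic energy between the separate, relaxed molecules of the two sides at ωB97M-V/def2-TZVP//B3LYP-D3(BJ)/def2-SVP in the gas phase came out 7.4 kcal/mol too high.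

What does the kind of energy do to this figure? With vibrations counted, going from electronic energy to electronic energy with zero-point energy at B3LYP-D3(BJ)/def2-SVP in the gas phase raises the barrier, counted from the separated molecules, by 1.3 kcal/mol. One kind further, going from electronic energy to enthalpy at B3LYP-D3(BJ)/def2-SVP in the gas phase moves the barrier, counted from the separated molecules, by 0.7 kcal/mol, which counts as about the same. The free energy comes next, and the same saddle point then shows a barrier of 31.1 kcal/mol in free energy (harmonic, 1 atm) above the separated molecules at ωB97M-V/def2-TZVP//B3LYP-D3(BJ)/def2-SVP in the gas phase. How are the soft vibrations handled? With the other treatment the result is a barrier of 31.8 kcal/mol in free energy (low modes after Grimme, 1 atm) above the separated molecules at ωB97M-V/def2-TZVP//B3LYP-D3(BJ)/def2-SVP in the gas phase. The standard state of a free energy for dissolved species is a fixed concentration of one mole per litre in place of a fixed gas pressure. Referred to that state, the harmonic value is a barrier of 29.2 kcal/mol in free energy (harmonic, 1 M) above the separated molecules at ωB97M-V/def2-TZVP//B3LYP-D3(BJ)/def2-SVP in the gas phase.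

From where is the count taken? With the other starting point, the computed figure is a barrier of 23.5 kcal/mol in electronic energy above the complex of the two partners at ωB97M-V/def2-TZVP//B3LYP-D3(BJ)/def2-SVP in the gas phase. In free energy the same zero yields a barrier of 26.2 kcal/mol in free energy (harmonic, 1 atm) above the complex of the two partners at ωB97M-V/def2-TZVP//B3LYP-D3(BJ)/def2-SVP in the gas phase. How do the two zeros lie at the level of the geometry? There counted from the complex of the two partners the barrier in electronic energy at B3LYP-D3(BJ)/def2-SVP in the gas phase is 9.2 kcal/mol higher than counted from the separated molecules. Keep basis-set superposition in mind: with a double-zeta basis, partners that sit close use each other's basis functions, so the complex and the saddle point both come out a few kcal/mol too low relative to the separated molecules.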